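Which groups sit on the reacting atoms? The reaction as drawn is `CS(=O)(=O)[N:5]=[N+:4]=[N-:7].CC(C)(C)OC[C:6]#[CH:1]>>CC(C)(C)OC[c:6]1[n:5](S(C)(=O)=O)[n:4][n:7][cH:1]1`. The azide carries a methylsulfonyl group on N5, the nitrogen joined to sulfur. Next along the chain stands N4, with the formal positive charge, and at the other end stands N7, with the formal negative charge and no substituent. The alkyne is terminal: C1 carries a hydrogen, and C6 carries a methylene group, which leads through an ether oxygen to a tert-butyl group.

Which new bonds does the drawing demand? Two bonds form. N5-C6 joins the nitrogen that bears sulfur to the alkyne carbon that bears the methylene group, and N7-C1 joins the unsubstituted end of the azide to the carbon that bears hydrogen. Both belong to the same step. N4 gains no new partner and stays between N5 and N7.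

What does the product look like? Its ring has five atoms: three nitrogens and two carbons. Going round it, the sequence is C6, N5, N4, N7, C1 and back to C6. The two substituents stand on neighbouring ring atoms, the methylsulfonyl group on N5 and the methylene group on C6, while C1 keeps its hydrogen and N4 and N7 carry no substituent.

What stays untouched, and what happens to the formal charges? The product as drawn bears no formal charges, so the pair on N4 and N7 is gone. The sulfur with its two oxygens and its methyl group appears unchanged on the product side, and so does the whole ether chain from the methylene group to the tert-butyl group.

How high is the pass to this ring?

No structure was relaxed in a solvent: each number there rests on single points at the gas-phase geometries and is set against the gas phase; energies are electronic, at B3LYP-D3(BJ)/def2-SVP, the barrier counted from the complex of the two partners; 0.5 kcal/mol or less counts as about the same. The calculation gives a barrier of 19.0 kcal/mol in the gas phase.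

Acetonitrile leaves the barrier unchanged to the tenth of a kcal/mol in the conductor-like model and lowers it by 0.3 kcal/mol in SMD: both count as about the same as in the gas phase. Toluene raises the barrier by 0.1 kcal/mol in the conductor-like model and lowers it by 0.3 kcal/mol in SMD: both count as about the same as in the gas phase. In the conductor-like model the barrier comes out about the same in acetonitrile and in toluene: 0.1 kcal/mol apart.

Charges are IAO charges. The labelled atoms are the three azide nitrogens N5, N4 and N7 and the two alkyne carbons C6 and C1: N5-C6 and N7-C1 form, while N4-N7 and C6-C1 drop in bond order. At the transition state the labelled atoms bear 0.27 e less charge, signs aside, than at the reactant end of the path. Of every 100 steps computed alike whose labelled atoms bear over 0.10 e less charge, signs aside, at the transition state, acetonitrile in the conductor-like model lowers the barrier in 31, leaves it about the same in 35 and raises it in 34: this step is one of the 35 with about the same barrier; in SMD acetonitrile leaves this step's barrier about the same.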